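As drawn, `C1CC1[N+:3](=[CH2:8])[O-:5].COC[C:7]#[CH:4]>>COC[C:7]1=[CH:4][O:5][N:3](C2CC2)[CH2:8]1` places a cyclopropyl group on N3 and a methoxymethyl group on C7, with only hydrogens on the other two reacting carbons, C8 and C4. As drawn, from left to right, this step is a 1,3-dipolar cycloaddition of a nitrone to an alkyne.

The nitrone `C1CC1[N+:3](=[CH2:8])[O-:5]` has N3 at its centre, carrying a formal positive charge and three neighbours: the cyclopropyl ring, joined through one ring carbon; the methylene carbon C8, joined by a double bond; and O5, joined by a single bond. O5 bears the formal negative charge and has no other neighbour. C8 carries two hydrogens and no substituent of its own. The chain C8, N3, O5 is the reacting part of this molecule, with the cyclopropyl ring attached to its middle atom.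

The alkyne `COC[C:7]#[CH:4]` is terminal: C4 carries one hydrogen and is joined to C7 by a triple bond. C7 carries the methylene carbon of the methoxymethyl group, whose ether oxygen bears a methyl group. That ether oxygen lies one carbon away from C7 and has no bond that changes in this step.

Two bonds form: C8-C7 joins the methylene end of the nitrone to the substituted alkyne carbon, and O5-C4 joins the oxygen to the terminal alkyne carbon. C8-N3 drops to a single bond, and C7-C4 drops to a double bond. N3-O5 is drawn as a single bond on both sides. The product `COC[C:7]1=[CH:4][O:5][N:3](C2CC2)[CH2:8]1` holds a new five-membered ring and carries no formal charges, with N3 bearing the cyclopropyl group, C7 the methoxymethyl group, C4 its one hydrogen and C8 its two.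

Counted from the separated molecules: electronic energies, gas phase, geometries from B3LYP-D3(BJ)/def2-SVP throughout. The barrier of this step: 15.2 kcal/mol at B3LYP/def2-SVP; 8.7 kcal/mol at B3LYP-D3(BJ)/def2-SVP; the move, -6.5 kcal/mol. Eight of ten of the 194 steps of its class computed alike show a move between -9.1 kcal/mol and -6.1 kcal/mol, with a median of -7.7 kcal/mol: this step lies inside that span. For a next step of this class computed alike: add the class's median to the barrier at B3LYP/def2-SVP and allow for 1.6 kcal/mol: so near the sum came to the barrier at B3LYP-D3(BJ)/def2-SVP in eight of ten or more of these steps. On this step itself 15.2 kcal/mol with the median added gives 7.5 kcal/mol, 1.2 kcal/mol from the 8.7 kcal/mol at B3LYP-D3(BJ)/def2-SVP: within that allowance.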